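`CC/[C:4]([CH-:2][N+:6](C)=[CH2:3])=[C:5](\C)[CH3:7]`

The bond to make is H7-C3 and the bond to break is H7-C7, in `CC/[C:4]([CH-:2][N+:6](C)=[CH2:3])=[C:5](\C)[CH3:7]>>CC/[C:4](=[CH:2]/[N:6](C)[CH3:3])[C:5](C)=[CH2:7]`.

As drawn, from left to right, this step is a [1,6] shift of hydrogen from a methyl group, cis to the dipole on the far carbon of the vinyl group, to the methylene end of a vinyl azomethine ylide, giving an N-methyl-1-aminodiene.

By bond order is meant the Wiberg bond order in the IAO basis, by charge the IAO charge, at B3LYP-D3(BJ)/def2-SVP.

Reading the drawing along the chain: C3 is the methylene end, double-bonded to N6, and N6 also carries a methyl group and C2. C2 bears the formal minus and is joined to C4. C4 carries the ethyl group and is double-bonded to C5. C5 carries a methyl group and C7, the methyl carbon that gives up H7. In the product, N6-C3 drops to a single bond, C4-C2 rises to a double bond, C5-C4 drops to a single bond, and C7-C5 rises to a double bond. The formal plus on N6 and the formal minus on C2 are gone, and C3 is now a methyl carbon on nitrogen.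

Open points: how long are H7-C7 and H7-C3 at the saddle point, and has one come further than the other? Does the moving hydrogen carry charge? Where between reactant and product does the saddle point lie? How high is it, and where does the step end?

Lengths come next. The optimised reactant has H7-C7 measuring 1.12 Å at the reactant end of the path, and the optimised product has H7-C3 measuring 1.11 Å at the product end of the path. Between these ends, the hydrogen sits at 1.52 Å for H7-C3 and 1.28 Å for H7-C7 at the transition state.

How far has each bond come? The calculation finds a bond order of 0.35 for H7-C3 and a bond order of 0.58 for H7-C7. H7-C3 stands at 35% of its change in bond order, and H7-C7 stands at 36% of its change in bond order. H7-C7 and H7-C3 are about equally far along at the transition state.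

What about the chain? The incoming double bonds carry a bond order of 1.27 for C7-C5 at the transition state and a bond order of 1.37 for C4-C2. The outgoing ones carry a bond order of 1.43 for C5-C4 and a bond order of 1.22 for N6-C3.

Now the charge on the moving atom and its two carbons. H7 starts with a charge of 0.13 e on H7 at the reactant end of the path and carries a charge of 0.13 e on H7 at the transition state. The donating carbon, C7, starts with a charge of -0.39 e on C7 at the reactant end of the path and carries a charge of -0.38 e on C7 at the transition state. At the receiving end, C3 starts with a charge of -0.35 e on C3 at the reactant end of the path and carries a charge of -0.31 e on C3 at the transition state.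

What moves in the saddle point's mode? The structure has a single imaginary frequency of 897i cm-1. H7-C3 makes up 58% of the stretching of the two forming and breaking bonds in the imaginary mode, and H7-C7 makes up 42% of the stretching of the two forming and breaking bonds in the imaginary mode.

Where does that place the saddle point? On average the two forming and breaking bonds stand at 35% of their change in bond order at the transition state. This is an early transition state. The path has a single stage.

Now the energies. The setting, unless another is named: electronic energy with zero-point energy, ωB97M-V/def2-TZVP//B3LYP-D3(BJ)/def2-SVP, the gas phase, with a barrier measured from the minimum at the reactant end of the path. For the climb, the calculation gives a barrier that comes to 5.8 kcal/mol in electronic energy with zero-point energy above the minimum at the reactant end of the path at ωB97M-V/def2-TZVP//B3LYP-D3(BJ)/def2-SVP in the gas phase.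

Where does the step end? Across the whole step comes a -23.6 kcal/mol reaction energy in electronic energy with zero-point energy between the minima at the two ends of the path at ωB97M-V/def2-TZVP//B3LYP-D3(BJ)/def2-SVP in the gas phase.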